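Let us put the groups on the board before anything else. The nitrone `C[C:2]1=[N+:5]([O-:9])CCC1` is a five-membered ring in which C2 bears a methyl group and is double-bonded to N5, and N5 carries O9. Opposite it we draw a terminal alkyne, either `[CH:6]#[C:1]Cc1ncco1` for the oxazol-2-yl member or `[CH:6]#[C:1]CCOC` for the methoxymethyl member. In both alkynes C6 is the terminal carbon with its hydrogen, and C1 carries a methylene. The one change sits on that methylene, which holds either the oxazol-2-yl group or the methoxymethyl group. That puts the changed group one atom away from C1.

We write the oxazol-2-yl member out with its labels: `C[C:2]1=[N+:5]([O-:9])CCC1.c1coc(C[C:1]#[CH:6])n1>>C[C@@:2]12CCC[N:5]1[O:9][CH:6]=[C:1]2Cc1ncco1`. Two bonds form, C2-C1 and O9-C6, while C2-N5 drops to a single bond and C1-C6 drops from a triple to a double bond. The new ring holds C2, N5, O9, C6 and C1.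

What might the change do? The forecaster reasoned that the ether oxygen would pull only weakly on the triple bond from two saturated carbons away. The forecaster reasoned that the oxazole ring would withdraw electron density more effectively through its methylene. It expected an alkyne made slightly more electron-poor to pair better with the nitrone. The forecaster expected the oxazol-2-yl member to have the lower barrier, and it thought the saturated carbon would keep the gap narrow.

Here the level is ωB97M-V/def2-TZVP//B3LYP-D3(BJ)/def2-SVP in the gas phase, energies are told in electronic energy and a barrier is measured from the separated molecules, save where something else is named. The blind forecast that the oxazol-2-yl member would have the lower barrier holds: the barrier in electronic energy above the separated molecules at ωB97M-V/def2-TZVP//B3LYP-D3(BJ)/def2-SVP in the gas phase for the methoxymethyl member, 14.0 kcal/mol, is higher than that for the oxazol-2-yl member, 12.4 kcal/mol. On the size of the gap, the blind forecast of 1.2 kcal/mol for the gap by which the oxazol-2-yl member would lie below the other, both barriers taken in electronic energy above the separated molecules at ωB97M-V/def2-TZVP//B3LYP-D3(BJ)/def2-SVP in the gas phase, came out 0.4 kcal/mol too small, which counts as a hit. From one member to the other, the barrier in electronic energy above the separated molecules at ωB97M-V/def2-TZVP//B3LYP-D3(BJ)/def2-SVP in the gas phase of the oxazol-2-yl member lies 1.6 kcal/mol below that of the methoxymethyl member.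

Now we look at the two transition states. By bond order is meant the Wiberg bond order in the IAO basis, at B3LYP-D3(BJ)/def2-SVP. The changed group hangs one atom from C1. The bonds to ask about are C2-C1 and then O9-C6. At the transition state of the oxazol-2-yl member, O9-C6 and C2-C1 are about equally far along, and O9-C6 and C2-C1 are about equally far along at the transition state of the methoxymethyl member. Setting the two side by side, the two members are about the same in the mean share of their change in bond order that the two forming bonds have made, the share of its change in bond order that C2-C1 has made, the share of its change in bond order that O9-C6 has made and the synchronicity, all at the transition state. As for the position on the path, the transition state is early in both members.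

The step ends in the bicyclic products `C[C@@]12CCCN1OC=C2Cc1ncco1` and `COCCC1=CON2CCC[C@]12C`. Comparing these two ends of the path, the reaction energy in electronic energy between the separate, relaxed molecules of the two sides at ωB97M-V/def2-TZVP//B3LYP-D3(BJ)/def2-SVP in the gas phase for the methoxymethyl member, -45.4 kcal/mol, is higher than that for the oxazol-2-yl member, -48.8 kcal/mol.

We close with the two transition states on the geometry's own footing: the barrier in electronic energy above the separated molecules at B3LYP-D3(BJ)/def2-SVP in the gas phase for the methoxymethyl member, 8.5 kcal/mol, is higher than that for the oxazol-2-yl member, 7.3 kcal/mol.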